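`[CH:9]#[N+:1][S-:3].c1ccc([C:5](c2ncco2)=[O:8])cc1`

I have to make two bonds, C9-C5 and S3-O8, in this step: `[CH:9]#[N+:1][S-:3].c1ccc([C:5](c2ncco2)=[O:8])cc1>>c1ccc([C@@:5]2(c3ncco3)[CH:9]=[N:1][S:3][O:8]2)cc1`. The step drawn here, read from left to right, is a 1,3-dipolar cycloaddition of a nitrile sulfide to a carbonyl group. This way round is computed here as a rival to the other one; whether partners of these two kinds take it in an experiment is not said here. To keep track of the molecules, partner A is `[CH:9]#[N+:1][S-:3]`, which bears N1, S3 and C9, and partner B is `[O:8]=[C:5](c1ccccc1)c1ncco1`, which bears C5 and O8.

Now I read the structures. Partner A is a short chain: C9 carries one hydrogen and is triply bonded to N1, and N1 is bonded to S3. N1 bears a formal positive charge and S3 a formal negative one. In partner B, C5 is the carbonyl carbon. It carries a phenyl ring and an oxazole ring, and both sit right next to the reacting centre. C5-O8 drops to a single bond. C9-N1 is drawn triple in partner A and double in the product. The product holds a new five-membered ring.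

That leaves me with open questions. How far has each new bond come at the saddle point? Where does that point lie between the two ends? Which partner gives electrons? How high is the climb, and where does the step end?

I start with the geometry. The optimised saddle point has lengths of 1.93 Å for C9-C5 and 2.40 Å for S3-O8 at the transition state. For comparison, I take C9-C5 measuring 1.54 Å at the product end of the path and S3-O8 measuring 1.73 Å.

Lengths alone leave the progress open, so I turn to bonding. Here, by bond order is meant the Wiberg bond order in the IAO basis, by charge the IAO charge, at B3LYP-D3(BJ)/def2-SVP. The bond order of S3-O8 at the transition state, 0.30, is smaller than that of C9-C5, 0.46. In the calculation, C9-C5 stands at 48% of its change in bond order at the transition state, and S3-O8 stands at 37% of its change in bond order. The two drawn multiple bonds show a C9-N1 bond order of 2.07 and a C5-O8 bond order of 1.43. I place the point next: the two forming bonds have made 43% of their change in bond order on average, and this is a central transition state. As for the shape of the path, along the path the bonds change in one stage.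

Now the electrons. I look at the frontier orbitals of the two molecules: the gap from the HOMO of partner A to the LUMO of partner B at B3LYP-D3(BJ)/def2-SVP, 3.9 eV, is smaller than the gap from the HOMO of partner B to the LUMO of partner A at B3LYP-D3(BJ)/def2-SVP, 6.5 eV. The charge flow runs the same way: partner A has given up 0.26 e of charge at the transition state. On S3, I compare a charge of -0.12 e on S3 at the reactant end of the path with a charge of 0.27 e on S3 at the transition state.

What moves along the reaction coordinate? The saddle point has a single imaginary frequency of 446i cm-1, and of the stretching of the two forming bonds in the imaginary mode, C9-C5 makes up 87%.

That brings me to the energy. Here, barriers are counted from the separated molecules; unless something else is named they are given in electronic energy with zero-point energy, in the gas phase, at ωB97M-V/def2-TZVP//B3LYP-D3(BJ)/def2-SVP. The calculation arrives at a 17.2 kcal/mol barrier in electronic energy with zero-point energy above the separated molecules at ωB97M-V/def2-TZVP//B3LYP-D3(BJ)/def2-SVP in the gas phase. I finish at the product, with a reaction energy in electronic energy with zero-point energy between the separate, relaxed molecules of the two sides at ωB97M-V/def2-TZVP//B3LYP-D3(BJ)/def2-SVP in the gas phase that comes to -20.7 kcal/mol.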